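The bonds to account for in `Fc1cc(F)cc([C:8]2=[C:6](Cl)[C@@H:2]3CC[C@H:7]2[C:3]3=[O:9])c1>>[O+:9]#[C-:3].Fc1cc(F)cc([C:8]2=[CH:7]CC[CH:2]=[C:6]2Cl)c1` are C2-C3 and C7-C3, the two that tie the carbonyl carbon C3 to the rest of the skeleton; both break, and no bond is drawn as forming. In the reactant, C2, C6, C8, C7 and two methylene carbons make up a six-membered ring, and C3 bridges C2 and C7. C6 carries the chlorine, and C8 carries the difluorophenyl group. The one carbon-carbon double bond of that ring is C6-C8. On the product side, C2-C6 rises to a double bond, C8-C7 rises to a double bond, C3-O9 rises to a triple bond, and C6-C8 drops to a single bond. C3 leaves with O9 as carbon monoxide, `[C-]#[O+]`, and the six-membered ring remains as the diene `Fc1cc(F)cc(C2=CCCC=C2Cl)c1`.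

As drawn, from left to right, this step is a cheletropic loss of carbon monoxide from a cyclic ketone to a diene.

The saddle point and the minima on both sides were optimised at B3LYP-D3(BJ)/def2-SVP, and each other level in this account is a single point on those geometries. The discussion concerns this one saddle point and these four levels. Two questions are open. How high is the barrier to losing carbon monoxide, and what is the energy of the reaction? And how far do these two numbers differ from one level to another?

For the energies that follow, the level is B3LYP-D3(BJ)/def2-SVP in the gas phase, the energies are given in electronic energy and a barrier is counted from the reactant at its lowest located minimum, unless something else is named. The saddle point presents a barrier of 36.5 kcal/mol above the reactant at its lowest located minimum, in electronic energy at B3LYP-D3(BJ)/def2-SVP in the gas phase. The step as a whole carries a 13.6 kcal/mol reaction energy between the separate, relaxed molecules of the two sides, in electronic energy at B3LYP-D3(BJ)/def2-SVP in the gas phase.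

One single point keeps the method of the geometry's level and exchanges its basis set. This calculation returns a barrier of 34.8 kcal/mol above the reactant at its lowest located minimum, in electronic energy at B3LYP-D3(BJ)/6-31G(d)//B3LYP-D3(BJ)/def2-SVP in the gas phase. For the step as a whole it returns a 13.3 kcal/mol reaction energy between the separate, relaxed molecules of the two sides, in electronic energy at B3LYP-D3(BJ)/6-31G(d)//B3LYP-D3(BJ)/def2-SVP in the gas phase. Set against the starting value, in electronic energy in the gas phase, the change from B3LYP-D3(BJ)/def2-SVP to B3LYP-D3(BJ)/6-31G(d)//B3LYP-D3(BJ)/def2-SVP lowers the barrier, counted from the reactant at its lowest located minimum, by 1.7 kcal/mol.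

The two remaining single points exchange the method. The one that uses the basis set of the previous paragraph gives a barrier of 37.3 kcal/mol above the reactant at its lowest located minimum, in electronic energy at M06-2X/6-31G(d)//B3LYP-D3(BJ)/def2-SVP in the gas phase. Its counterpart for the whole step is an 11.5 kcal/mol reaction energy between the separate, relaxed molecules of the two sides, in electronic energy at M06-2X/6-31G(d)//B3LYP-D3(BJ)/def2-SVP in the gas phase. Here, in electronic energy in the gas phase, the change from B3LYP-D3(BJ)/def2-SVP to M06-2X/6-31G(d)//B3LYP-D3(BJ)/def2-SVP moves the barrier, counted from the reactant at its lowest located minimum, by 0.8 kcal/mol: the two values count as about the same.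

That leaves the last basis set of the series. With it the calculation arrives at a barrier of 36.0 kcal/mol above the reactant at its lowest located minimum, in electronic energy at M06-2X/6-311+G(d,p)//B3LYP-D3(BJ)/def2-SVP in the gas phase. The whole step then carries a 7.7 kcal/mol reaction energy between the separate, relaxed molecules of the two sides, in electronic energy at M06-2X/6-311+G(d,p)//B3LYP-D3(BJ)/def2-SVP in the gas phase. For this final single point, in electronic energy in the gas phase, the change from B3LYP-D3(BJ)/def2-SVP to M06-2X/6-311+G(d,p)//B3LYP-D3(BJ)/def2-SVP moves the barrier, counted from the reactant at its lowest located minimum, by 0.5 kcal/mol: the two values count as about the same.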